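Let us start with what the two paths share, and draw it on the board. They begin from one pair of molecules, the diene `C/[CH:1]=[CH:9]/[CH:7]=[CH:2]/C` and the dienophile `C[CH:8]=[S:4]`. The exo path, written out with its reacting atoms numbered, is `C/[CH:1]=[CH:9]/[CH:7]=[CH:2]/C.C[CH:8]=[S:4]>>C[C@@H:1]1[CH:9]=[CH:7][C@H:2](C)[S:4][C@H:8]1C`, and the endo path is `C/[CH:1]=[CH:9]/[CH:7]=[CH:2]/C.C[CH:8]=[S:4]>>C[C@@H:1]1[CH:9]=[CH:7][C@H:2](C)[S:4][C@@H:8]1C`.

We go through these drawings atom by atom. Two bonds form on either path, C1-C8 and C2-S4. C8-S4 drops to a single bond. C1-C9 and C7-C2 drop to single bonds as well, and C9-C7 rises to a double bond. Walking round the product, we pass C1, C9, C7, C2, S4 and C8 and arrive back at C1: a six-membered ring with one sulfur in it, one double bond, and a methyl group on each of C1, C2 and C8.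

The fork, then, lies in no bond at all. We have to look at the names and the stereo marks. Here are the two products side by side: `C[C@@H:1]1[CH:9]=[CH:7][C@H:2](C)[S:4][C@H:8]1C` from the exo path and `C[C@@H:1]1[CH:9]=[CH:7][C@H:2](C)[S:4][C@@H:8]1C` from the endo path. Read slowly, C1 and C2 are drawn alike in both, while C8 carries the opposite configuration. The names exo and endo go by the methyl group of the dienophile, and that methyl group is bonded to C8.

That leaves us with questions for the calculation, and we need one convention for them. By bond order is meant the Wiberg bond order in the IAO basis, at B3LYP-D3(BJ)/def2-SVP. How far along are the two new bonds at each transition state? Do they move evenly? How high is each barrier above the shared start, and how wide is the gap between the two? And do the two products end up apart in energy?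

We take the exo path first. At its transition state the reacting atoms form a ring of six atoms. Which of the two new bonds has come further there? At the exo transition state, C2-S4 and C1-C8 are about equally far along. This path shows a synchronicity of 0.97 at the exo transition state.

Now the endo path, again with a ring of six reacting atoms at its transition state. Here the calculation finds a synchronicity of 0.92 at the endo transition state. And where do these saddle points lie along their paths? The transition state is early in both paths.

Now for the heights. Unless something else is named, an energy here is an electronic energy at ωB97M-V/def2-TZVP on geometries from B3LYP-D3(BJ)/def2-SVP in the gas phase and a barrier is counted from the separated molecules. Let us put the two paths next to each other on the board: going from the endo path to the exo path raises the barrier in electronic energy above the separated molecules at ωB97M-V/def2-TZVP//B3LYP-D3(BJ)/def2-SVP in the gas phase by 1.5 kcal/mol, from 9.6 kcal/mol to 11.1 kcal/mol. With both barriers written up, we can place the verdict. The endo path is favoured over the exo path, of the paths computed.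

What sets the two transition states apart? We begin with what they do alike: the two paths are about the same in the mean share of their change in bond order that the two forming bonds have made and the share of its change in bond order that C1-C8 has made, all at the transition state. One bond remains on our list of questions, and we look at it on both paths. The share of its change in bond order that C2-S4 has made at the endo transition state, 29%, is smaller than that at the exo transition state, 35%.

We turn to the two products drawn above. Between them, the reaction energy in electronic energy between the separate, relaxed molecules of the two sides at ωB97M-V/def2-TZVP//B3LYP-D3(BJ)/def2-SVP in the gas phase on the endo path, -40.2 kcal/mol, and that on the exo path, -39.9 kcal/mol, are about the same.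

A last pair of numbers belongs on the board, and we write it beside the gap: the barrier in electronic energy above the separated molecules at B3LYP-D3(BJ)/def2-SVP in the gas phase on the endo path, 3.8 kcal/mol, is lower than that on the exo path, 5.1 kcal/mol.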